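Let us put the step on the board: `C[Si](C)(C)C[C:4]#[CH:8].C1CO[BH:2]O1>>C[Si](C)(C)C/[CH:4]=[CH:8]/[B:2]1OCCO1`. We begin with the neighbours of the reacting atoms. C8 is the end of the triple bond and carries one hydrogen. C4, the inner alkyne carbon, carries a methylene group, and that methylene bears a trimethylsilyl group. On the other side of the plus sign, B2 is bonded to two oxygens and carries H2. The ring of that molecule has five atoms: boron, two oxygens and two carbons. The step drawn here, read from left to right, is a hydroboration of an alkyne by a free monomeric borane, boron and hydrogen adding to one side over four centres. Partner A is `[CH:8]#[C:4]C[Si](C)(C)C`, which bears C4 and C8, and partner B is `[BH:2]1OCCO1`, which bears B2 and H2.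

Two bonds form, C8-B2 and C4-H2, and one breaks, B2-H2. Boron ends up on the terminal carbon and H2 on the inner one. So we have questions for the saddle point. How long are these three bonds there? Which of the two new bonds has come further? Which partner gives up electrons, and what does it cost to bend each one into shape?

The optimised structure has C8-B2 at 1.72 Å and C4-H2 at 1.71 Å and B2-H2 at 1.27 Å at the transition state. We also write down a B2-H2 distance of 1.20 Å at the reactant end of the path, and then a C8-B2 distance of 1.54 Å at the product end of the path and a C4-H2 distance of 1.10 Å. For the bookkeeping on bonds and atoms, bond orders are Wiberg bond orders in the IAO basis and charges are IAO charges, at B3LYP-D3(BJ)/def2-SVP. Now the two new bonds: at the transition state, C4-H2 is less advanced than C8-B2, and C8-B2 has made 56% of its change in bond order at the transition state, while C4-H2 has made 18% of its change in bond order. And the bond on its way out? B2-H2 has made 30% of its change in bond order. Where between the two ends do we stand? The saddle point is early, and the three forming and breaking bonds have made 35% of their change in bond order on average at the transition state. Does the path stop at an intermediate on the way? The path runs in one stage.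

What moves along the reaction coordinate? The saddle point has a single imaginary frequency of 657i cm-1, and of the stretching of the three forming and breaking bonds in the imaginary mode, C4-H2 makes up 85%. Next, the flow of electrons: partner A has given up 0.26 e of charge at the transition state, and partner B has taken up 0.26 e of charge at the transition state. At the inner alkyne carbon the calculation has C4 with a charge of 0.00 e at the reactant end of the path and C4 with a charge of 0.16 e at the transition state.

Now we turn to energies. Here the level is PBE0-D3(BJ)/def2-SVP//B3LYP-D3(BJ)/def2-SVP in the gas phase, energies are told in free energy (harmonic, 1 atm) and a barrier is measured from the complex of the two partners, save where something else is named. What does the bending cost? The electronic distortion energy of partner A at B3LYP-D3(BJ)/def2-SVP in the gas phase, 11.5 kcal/mol, is smaller than that of partner B, 30.2 kcal/mol. Against that cost stands an electronic interaction energy of -13.1 kcal/mol between the two distorted partners at the transition state at B3LYP-D3(BJ)/def2-SVP in the gas phase. How high is the climb? The calculation gives a barrier of 30.4 kcal/mol above the complex of the two partners, in free energy (harmonic, 1 atm) at PBE0-D3(BJ)/def2-SVP//B3LYP-D3(BJ)/def2-SVP in the gas phase. And where does the step end? The path closes with a -46.7 kcal/mol reaction energy between the minima at the two ends of the path, in free energy (harmonic, 1 atm) at PBE0-D3(BJ)/def2-SVP//B3LYP-D3(BJ)/def2-SVP in the gas phase. For steps of this kind the more reliable ωB97M-V/def2-TZVP puts the barrier about 7 kcal/mol higher than PBE0-D3(BJ)/def2-SVP does. For steps of this kind ωB97M-V/def2-TZVP puts the reaction energy about 7 kcal/mol higher than PBE0-D3(BJ)/def2-SVP does, which would make it about -40 kcal/mol in free energy for this step.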